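`ClC=[C:7]=[O:9].CO[CH:5]=[C:1]=O`

Let us read the board: we have a chlorine on the carbon next to C7 and a methoxy group directly on C5, in `ClC=[C:7]=[O:9].CO[CH:5]=[C:1]=O>>CO[C@@H:5]1/[C:7](=C\Cl)[O:9][C:1]1=O`. C7 carries O9, and C5 is joined to C1. C5-C7 and C1-O9 form, and C5-C1 and C7-O9 each drop to a single bond. The product `CO[C@H]1C(=O)O/C1=C/Cl` holds a four-membered ring. The step drawn here, read from left to right, is a [2+2] cycloaddition of two ketenes to a 4-alkylidene beta-lactone (the diketene type).

From these structures the forecaster reasoned that the methoxy group should push C5 into C7, a mistaken premise, since that group donates towards the far carbon, C1, and C5 is nucleophilic through the ketene's own polarity. The chlorine was thought to make C7 still more electrophilic. It expected the matched polarity to ease the climb, while the distortion of two linear cumulenes and the entropy to be paid should still make it cost something. The forecaster reasoned that the gas phase would give the polar transition state no solvent help. For the reaction energy the forecaster reasoned that turning two pi bonds into two sigma bonds should pay strongly, while the new ring should charge a penalty.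

How high is the climb, then? Barriers are counted from the separated molecules; unless something else is named they are given in electronic energy, in the gas phase, at ωB97M-V/def2-TZVP//B3LYP-D3(BJ)/def2-SVP. The calculation gives a barrier of 11.2 kcal/mol in electronic energy above the separated molecules at ωB97M-V/def2-TZVP//B3LYP-D3(BJ)/def2-SVP in the gas phase. The blind forecast of 22.0 kcal/mol for the barrier in electronic energy above the separated molecules at ωB97M-V/def2-TZVP//B3LYP-D3(BJ)/def2-SVP in the gas phase came out 10.8 kcal/mol too high.

We now go down the kinds of energy for this one saddle point. Our next line on the board carries a barrier of 12.6 kcal/mol in electronic energy with zero-point energy above the separated molecules at ωB97M-V/def2-TZVP//B3LYP-D3(BJ)/def2-SVP in the gas phase. The enthalpy of activation is the heat content of the saddle point minus that of the separated molecules, with zero-point and thermal energy counted in. For it we write a barrier of 11.9 kcal/mol in enthalpy above the separated molecules at ωB97M-V/def2-TZVP//B3LYP-D3(BJ)/def2-SVP in the gas phase. The free energy comes next, as a barrier of 25.3 kcal/mol in free energy (harmonic, 1 atm) above the separated molecules at ωB97M-V/def2-TZVP//B3LYP-D3(BJ)/def2-SVP in the gas phase. Treating the low modes gives a barrier of 25.5 kcal/mol in free energy (low modes after Grimme, 1 atm) above the separated molecules at ωB97M-V/def2-TZVP//B3LYP-D3(BJ)/def2-SVP in the gas phase. Changing the standard state gives a barrier of 23.4 kcal/mol in free energy (harmonic, 1 M) above the separated molecules at ωB97M-V/def2-TZVP//B3LYP-D3(BJ)/def2-SVP in the gas phase. Both changes at once leave us with a barrier of 23.7 kcal/mol in free energy (low modes after Grimme, 1 M) above the separated molecules at ωB97M-V/def2-TZVP//B3LYP-D3(BJ)/def2-SVP in the gas phase.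

Now we keep the geometries and change the level. The barrier in electronic energy above the separated molecules in the gas phase, always with the saddle point and the minima on both sides as optimised at B3LYP-D3(BJ)/def2-SVP, comes to 6.9 kcal/mol at B3LYP-D3(BJ)/def2-SVP, 5.9 kcal/mol at B3LYP-D3(BJ)/6-31G(d), 11.5 kcal/mol at M06-2X/6-311+G(d,p), 5.8 kcal/mol at PBE0-D3(BJ)/def2-SVP and 11.2 kcal/mol at ωB97M-V/def2-TZVP. Against the geometry's own level, in electronic energy in the gas phase, the change from B3LYP-D3(BJ)/def2-SVP to M06-2X/6-311+G(d,p)//B3LYP-D3(BJ)/def2-SVP raises the barrier, counted from the separated molecules, by 4.6 kcal/mol. Beside that, in electronic energy in the gas phase, the change from B3LYP-D3(BJ)/def2-SVP to PBE0-D3(BJ)/def2-SVP//B3LYP-D3(BJ)/def2-SVP lowers the barrier, counted from the separated molecules, by 1.1 kcal/mol. Last of the three, in electronic energy in the gas phase, the change from B3LYP-D3(BJ)/def2-SVP to B3LYP-D3(BJ)/6-31G(d)//B3LYP-D3(BJ)/def2-SVP moves the barrier, counted from the separated molecules, by 1.0 kcal/mol, which counts as about the same.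

A solvent is the last thing we vary. Going from the gas phase to a conductor-like polarizable continuum model of acetonitrile at B3LYP-D3(BJ)/def2-SVP, in electronic energy, moves the barrier, counted from the separated molecules, by 0.1 kcal/mol, which counts as about the same, and going from the gas phase to the SMD (solvation model based on density) continuum model of acetonitrile at B3LYP-D3(BJ)/def2-SVP, in electronic energy, moves the barrier, counted from the separated molecules, by 0.9 kcal/mol, which counts as about the same. For the other medium, going from the gas phase to a conductor-like polarizable continuum model of toluene at B3LYP-D3(BJ)/def2-SVP, in electronic energy, moves the barrier, counted from the separated molecules, by 0.1 kcal/mol, which counts as about the same, and going from the gas phase to the SMD (solvation model based on density) continuum model of toluene at B3LYP-D3(BJ)/def2-SVP, in electronic energy, moves the barrier, counted from the separated molecules, by 0.4 kcal/mol, which counts as about the same.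

Where does the step lead? The path shows a reaction energy of -38.7 kcal/mol in electronic energy between the minima at the two ends of the path at B3LYP-D3(BJ)/def2-SVP in the gas phase. It also shows a reaction energy of -41.0 kcal/mol in electronic energy between the minima at the two ends of the path at ωB97M-V/def2-TZVP//B3LYP-D3(BJ)/def2-SVP in the gas phase. The separate molecules give a reaction energy of -43.0 kcal/mol in electronic energy between the separate, relaxed molecules of the two sides at ωB97M-V/def2-TZVP//B3LYP-D3(BJ)/def2-SVP in the gas phase. The blind forecast of -23.0 kcal/mol for the reaction energy in electronic energy between the separate, relaxed molecules of the two sides at ωB97M-V/def2-TZVP//B3LYP-D3(BJ)/def2-SVP in the gas phase came out 20.0 kcal/mol too high.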